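`C[BH-:8](C)[O+:5]=[C:9](C)CC(F)(F)F`

Bonds to make and break: H8-C9 is the one to make and B8-H8 the one to break, across `C[BH-:8](C)[O+:5]=[C:9](C)CC(F)(F)F>>C[B:8](C)[O:5][C@H:9](C)CC(F)(F)F`. The step drawn here, read from left to right, is a hydride shift from boron to carbon in the Lewis adduct of a borane and a carbonyl compound.

Left side, atom by atom. The reactant `C[BH-:8](C)[O+:5]=[C:9](C)CC(F)(F)F` is one molecule with B8 joined to O5. B8 has four neighbours: two methyl groups, H8 and O5. It carries the formal negative charge. O5 carries the formal positive charge, is double-bonded to C9, and has B8 as its other neighbour. C9 has three neighbours on this side: O5, a methyl group and a methylene group. That methylene group carries a trifluoromethyl group, with its three fluorines, and it stands between C9 and the fluorinated carbon.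

Right side. The product `C[B:8](C)[O:5][C@H:9](C)CC(F)(F)F` is again one molecule, and the drawing has no formal charges. B8 now has three neighbours: the same two methyl groups and O5. C9 has four: O5, the former H8, the methyl group and the methylene group with its trifluoromethyl group. C9 is a stereocentre in the product, drawn as one configuration. On the left it is a doubly bonded carbon with three neighbours, so the stereocentre comes into being in this very step.

Bookkeeping. One bond forms and one breaks: H8-C9 forms, B8-H8 breaks. H8 is the only atom that moves from one partner to another. It starts on B8 and ends on C9, and O5 stands between those two atoms in the chain B8, O5, C9, which is intact on both sides. C9-O5 drops to a single bond. B8-O5 is drawn as a single bond on both sides. The two methyl groups on B8, the methyl group on C9, the methylene group and the trifluoromethyl group come through as drawn: every bond inside them appears on both sides. For the path, the two bonds to track are H8-C9, forming, and B8-H8, breaking.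

Energies are electronic, at B3LYP-D3(BJ)/def2-SVP in the gas phase, counted from the minimum at the reactant end of the path; how far a bond has come means the share made of its change in Wiberg bond order between the path's two ends. The step has a barrier of 13.0 kcal/mol and a reaction energy of -42.0 kcal/mol. The saddle point in numbers: H8-C9 1.92 Å (bond order 0.10) and B8-H8 1.26 Å (bond order 0.79). The 85 steps of its class, computed alike, have a median of 10% for how far the two forming and breaking bonds have come at the saddle point, and eight of ten lie between 4% and 14%; here it is 13% on the mean: this step lies at the upper edge of that span, within a point of its end. Up to a reaction energy of -37.5 kcal/mol, their median, these steps make up the more downhill half, with saddle points at a median of 12%; the other half at 10%: 2 points apart, the more downhill half the further along, but step by step the tie is weak (a correlation of -0.16 between reaction energy and progress; short of -0.50): in this class the two halves do not part clearly; this step is of the more downhill half. Beside two other classes computed alike, from the most downhill on, each with its median reaction energy and the median of how far the bonds have come at its saddle points: this step's class, 85 steps: -37.5 kcal/mol, 10%; a [2+2] cycloaddition of two ketenes to a 4-alkylidene beta-lactone (the diketene type), 245 steps: -30.7 kcal/mol, 33%; a loss of dinitrogen from a 2,5-disubstituted tetrazole to a nitrile imine, 215 steps: +18.9 kcal/mol, 68%. In this step's class the bonds have come within 6 points of the class's median in eight of ten or more of the steps: so much to allow for on a next step of the class.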